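In `c1ccc([C:2]#[N+:7][N-:8][CH:5]=[CH2:9])nc1>>c1ccc([C:2]2=[N:7][N:8]=[CH:5][CH2:9]2)nc1`, a pyridine ring sits on one end of the reacting chain and a vinyl group forms the other end. As drawn, from left to right, this step is a 1,5-electrocyclisation of an N-vinyl nitrile imine.

Read along the labels, the reactant is an open chain of five atoms: C2, N7, N8, C5 and C9. C2 carries the pyridine ring, joined through the ring carbon next to the ring nitrogen, and bears no hydrogen. That ring nitrogen is outside the reacting chain, and the bonds of the pyridine ring are drawn alike on both sides of the arrow. C2 is triply bonded to N7, which bears the formal positive charge. N7 is singly bonded to N8, which bears the formal negative charge. N8 is singly bonded to C5. C5 carries one hydrogen and is doubly bonded to C9, the methylene end of the chain, with its two hydrogens. N7 and N8 carry no substituent beyond their neighbours in the chain. C2 and C9, the two ends of the chain, share no bond in the reactant.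

Between the two sides of the arrow, C2-C9 forms. It is the one new bond of the drawing, and no bond breaks; the other changes are changes of drawn order within the chain. C5-C9 drops to a single bond. N8-C5 rises to a double bond. C2-N7 is drawn triple in the reactant and double in the product. N8-N7 is drawn single on both sides. Every hydrogen stays on the atom that bore it. The new ring is five-membered: C9 is a methylene between the two carbons C2 and C5, C2 bears the pyridine ring, and every atom is formally neutral.

B3LYP-D3(BJ)/def2-SVP for energies, geometries and harmonic frequencies alike, an ideal gas at 298.15 K and 1 atm; in this class one molecule passes through the saddle point, and barriers count from the reactant at its lowest located minimum. From electronic to Gibbs free energy a barrier adds three changes: zero-point energy, thermal enthalpy, and entropy times minus the temperature. The barrier goes from 18.1 kcal/mol in electronic energy to 18.4 kcal/mol in free energy: by +0.3 kcal/mol. By itself the entropy term is +1.9 kcal/mol: on one molecule's way to the saddle point, translation and nearly all rotation stay as they were. In the 99 reactions counted for this class the median correction is +0.7 kcal/mol, four in five from -0.1 kcal/mol to +1.2 kcal/mol; here it lies inside that range. A margin of 0.8 kcal/mol around the electronic barrier plus 0.7 kcal/mol took in at least four in five of these reactions: keep it for a further reaction. For this reaction the sum is 18.8 kcal/mol, the computed barrier 18.4 kcal/mol: a gap of 0.4 kcal/mol, inside the margin.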